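`C[C:7](=[CH2:6])[CH2:9][S@:2](C)=[N:4]C(=O)c1cccc(Cl)c1`

Start with what sits where. S2 carries three groups: a methyl group, the methylene carbon C9, and N4, to which it is drawn with a double bond. N4 bears a benzoyl group with a chlorine on its ring. C9 is joined to C7, and C7 holds a methyl group and a double bond to the methylene end C6.

The reaction as drawn is `C[C:7](=[CH2:6])[CH2:9][S@:2](C)=[N:4]C(=O)c1cccc(Cl)c1>>C[C:7]([CH2:6][N:4](C(=O)c1cccc(Cl)c1)[S:2]C)=[CH2:9]`. As drawn, from left to right, this step is a [2,3] rearrangement of an allyl sulfilimine to an N-allyl sulfenamide. Read off the two structures, C6-N4 forms, C9-S2 breaks, C6-C7 and S2-N4 drop to single bonds and C7-C9 rises to a double bond.

What could be foretold from the structures alone? The forecaster reasoned that the cyclic array of S2, N4, C6, C7 and C9 would keep the fragments bound, so the step should pass a single transition state in one stage. It reasoned that the acyl group on N4 would raise the barrier. The forecaster expected the methyl group on C7 to lower it, and it judged the height of the barrier from the two effects. The forecaster thought that the long and soft C9-S2 bond would break ahead of the forming bond. It expected C6-N4 to form late as the allyl fragment gained cationic character. The forecaster assumed a clearly exothermic step with reorganisation of the cyclic array, and it concluded that the transition state should be central.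

A sceptic takes none of this on trust, so on to the calculation. Unless the sentence names something else, read every energy as electronic energy at B3LYP-D3(BJ)/def2-SVP in the gas phase and every barrier as measured from the minimum at the reactant end of the path. The bond orders are of Wiberg's kind, in the IAO basis and the charges are IAO charges.

How long are C6-N4 and C9-S2 on the climb? 26% into the stretch of the path in which the bonds change, the electronic energy at B3LYP-D3(BJ)/def2-SVP in the gas phase stands at 10.2 kcal/mol above the minimum at the reactant end of the path; C6-N4 is 2.58 Å long (bond order 0.11), C9-S2 is 2.26 Å long (0.54).

Where does the transition state lie? The transition state comes at 47% of the stretch of the path in which the bonds change. The blind forecast that the transition state would be central holds: at the transition state the two forming and breaking bonds stand, on average, at 43% of their change in bond order; under 40% counts as early and over 60% as late, so it is central; the per cent of the stretch measures something else, the place on the way.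

How high is the pass that N4 and C6 have to cross? The calculation finds a barrier of 23.6 kcal/mol above the minimum at the reactant end of the path, in electronic energy at ωB97M-V/def2-TZVP//B3LYP-D3(BJ)/def2-SVP in the gas phase. Beside it stands a barrier of 12.5 kcal/mol above the minimum at the reactant end of the path, in electronic energy at B3LYP-D3(BJ)/def2-SVP in the gas phase. The blind forecast of 20.0 kcal/mol for the barrier in electronic energy above the minimum at the reactant end of the path at B3LYP-D3(BJ)/def2-SVP in the gas phase was 7.5 kcal/mol too high.

Do C9-S2 and C6-N4 change at once, or one after the other? The blind forecast that C9-S2 would change before C6-N4 along the path holds: along the path C9-S2 changes before C6-N4. C9-S2 is half changed at 39% of the stretch of the path in which the bonds change, while C6-N4 is half changed at 66% of that stretch.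

Is this one event for S2, N4, C6 and C9, or several? The blind forecast that the path would run in one stage holds: along the path the bonds change in one stage.

What is left of C9-S2 on the far side of the saddle? 97% into the stretch of the path in which the bonds change, the electronic energy at B3LYP-D3(BJ)/def2-SVP in the gas phase stands at 7.5 kcal/mol below the minimum at the reactant end of the path; C6-N4 is 1.56 Å long (bond order 0.89), C9-S2 is 2.87 Å long (0.04). At 97% of that stretch the path is not yet at its end: the energy there lies 16.0 kcal/mol above the minimum at the product end of the path. The step has a reaction energy that comes to -23.5 kcal/mol between the minima at the two ends of the path, in electronic energy at B3LYP-D3(BJ)/def2-SVP in the gas phase.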